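Read the bonds off the reaction as drawn, `O=C1CC[N+:5](=[CH2:6])[N-:9]1.Clc1ccccc1C[C:1]#[CH:8]>>O=C1CC[N:5]2[CH2:6][C:1](Cc3ccccc3Cl)=[CH:8][N:9]12`: you have to make C6-C1 and N9-C8. Does anything break? Nothing breaks outright as drawn. C6-N5 drops to a single bond, and C1-C8 is drawn triple on the left and double on the right. Now find your atoms. C6 is the methylene carbon on N5, and C1 is the alkyne carbon that carries the chlorobenzyl group, so C8 is the terminal carbon with its hydrogen. On the left N5 bears the formal plus charge and N9 the formal minus charge; on the right both are neutral. In the drawn product, N5, C6, C1, C8 and N9 make a five-membered ring. As drawn, from left to right, this step is a 1,3-dipolar cycloaddition of an azomethine imine to an alkyne.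

The saddle point and the minima on both sides were optimised at B3LYP-D3(BJ)/def2-SVP, and every other level you meet today is a single point on those geometries. So what are your open questions? How high is the barrier at each level, and what does each level give for the reaction energy? Unless the sentence names something else, read every energy as electronic energy at B3LYP-D3(BJ)/def2-SVP in the gas phase and every barrier as measured from the separated molecules.

Start at the level of the geometries. The calculation gives a barrier of 4.9 kcal/mol in electronic energy above the separated molecules at B3LYP-D3(BJ)/def2-SVP in the gas phase. The step ends with a reaction energy that comes to -61.8 kcal/mol in electronic energy between the separate, relaxed molecules of the two sides at B3LYP-D3(BJ)/def2-SVP in the gas phase.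

Next comes B3LYP/def2-SVP, on the same geometries. For this single point you find a barrier of 15.3 kcal/mol in electronic energy above the separated molecules at B3LYP/def2-SVP//B3LYP-D3(BJ)/def2-SVP in the gas phase. And what does the dispersion term do to the barrier? At B3LYP-D3(BJ)/def2-SVP, in electronic energy, the D3(BJ) dispersion term lowers the barrier, counted from the separated molecules, by 10.4 kcal/mol. The two sides of the step stand at a reaction energy that comes to -53.8 kcal/mol in electronic energy between the separate, relaxed molecules of the two sides at B3LYP/def2-SVP//B3LYP-D3(BJ)/def2-SVP in the gas phase.

Now take a second functional on the same basis set, ωB97X-D/def2-SVP. What is the barrier? You read off a barrier of 7.1 kcal/mol in electronic energy above the separated molecules at ωB97X-D/def2-SVP//B3LYP-D3(BJ)/def2-SVP in the gas phase. How large is the shift against the level of the geometries? Going from B3LYP-D3(BJ)/def2-SVP to ωB97X-D/def2-SVP//B3LYP-D3(BJ)/def2-SVP, in electronic energy in the gas phase, raises the barrier, counted from the separated molecules, by 2.2 kcal/mol. For the reaction you get a reaction energy that comes to -68.5 kcal/mol in electronic energy between the separate, relaxed molecules of the two sides at ωB97X-D/def2-SVP//B3LYP-D3(BJ)/def2-SVP in the gas phase.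

Now the other basis set, ωB97X-D/6-311+G(d,p). What does the climb come to? This single point has a barrier of 9.5 kcal/mol in electronic energy above the separated molecules at ωB97X-D/6-311+G(d,p)//B3LYP-D3(BJ)/def2-SVP in the gas phase. And the shift? Going from B3LYP-D3(BJ)/def2-SVP to ωB97X-D/6-311+G(d,p)//B3LYP-D3(BJ)/def2-SVP, in electronic energy in the gas phase, raises the barrier, counted from the separated molecules, by 4.6 kcal/mol. The step closes with a reaction energy that comes to -60.8 kcal/mol in electronic energy between the separate, relaxed molecules of the two sides at ωB97X-D/6-311+G(d,p)//B3LYP-D3(BJ)/def2-SVP in the gas phase.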